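Start with `COc1ccc([C@@H:4]([O:6][CH:3]=[CH2:9])[CH:7]=[CH2:2])cc1>>COc1ccc(/[CH:4]=[CH:7]\[CH2:2][CH2:9][CH:3]=[O:6])cc1`. What sits on the reacting atoms? C4 carries the para-methoxyphenyl ring, O6 and C7, and C7 is double-bonded to the methylene end C2. O6 leads on to C3, which is double-bonded to the methylene end C9. What has to change? C9-C2 forms and O6-C4 breaks. C3-O6 rises to a double bond, C4-C7 rises to a double bond, C9-C3 drops to a single bond and C7-C2 drops to a single bond.

The step drawn here, read from left to right, is a Claisen-type [3,3]-sigmatropic rearrangement of an allyl vinyl or allyl aryl ether, sulfide or amine.

At the saddle point the reacting atoms form a ring of six atoms, in a boat shape.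

How high should this climb be? The forecaster reasoned that the bond to C4 would break ahead of the new bond. The forecaster argued that the para-methoxyphenyl ring would stabilise positive and radical character at C4. That ring should pull the barrier down. The forecaster expected the boat to push it back up through eclipsing across the forming ring and contact of the vinyl hydrogens. The forecaster judged that the barrier would come from setting one effect against the other.

And where should the step end? The forecaster expected a carbonyl double bond and a new carbon-carbon single bond to outweigh the lost carbon-oxygen single bond and carbon-carbon double bond, so the step should run downhill. Conjugation of the new C4-C7 double bond with the aryl ring should add to that. The cis arrangement should take some of it back by forcing the ring out of plane.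

What counts as the barrier has to be fixed before any number appears: energies are given in electronic energy at ωB97M-V/def2-TZVP//B3LYP-D3(BJ)/def2-SVP in the gas phase and a barrier is counted from the reactant at its lowest located minimum, unless something else is named. The step faces a 36.1 kcal/mol barrier in electronic energy above the reactant at its lowest located minimum at ωB97M-V/def2-TZVP//B3LYP-D3(BJ)/def2-SVP in the gas phase. Concerning the height of that climb, the blind forecast of 30.0 kcal/mol for the barrier in electronic energy above the reactant at its lowest located minimum at ωB97M-V/def2-TZVP//B3LYP-D3(BJ)/def2-SVP in the gas phase lies 6.1 kcal/mol under the calculated value.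

Is that figure the barrier, though? Zero-point energy is the vibrational energy that a molecule retains in its lowest state. With this term included, the calculation arrives at a 34.8 kcal/mol barrier in electronic energy with zero-point energy above the reactant at its lowest located minimum at ωB97M-V/def2-TZVP//B3LYP-D3(BJ)/def2-SVP in the gas phase. Next in line stands a 34.5 kcal/mol barrier in enthalpy above the reactant at its lowest located minimum at ωB97M-V/def2-TZVP//B3LYP-D3(BJ)/def2-SVP in the gas phase. Does the answer stay put once free energy is asked for? The harmonic treatment brings a 35.6 kcal/mol barrier in free energy (harmonic, 1 atm) above the reactant at its lowest located minimum at ωB97M-V/def2-TZVP//B3LYP-D3(BJ)/def2-SVP in the gas phase. How much hangs on the treatment of the low modes? The alternative brings a 35.4 kcal/mol barrier in free energy (low modes after Grimme, 1 atm) above the reactant at its lowest located minimum at ωB97M-V/def2-TZVP//B3LYP-D3(BJ)/def2-SVP in the gas phase. The question left is the standard state, and for it the calculation has a 35.6 kcal/mol barrier in free energy (harmonic, 1 M) above the reactant at its lowest located minimum at ωB97M-V/def2-TZVP//B3LYP-D3(BJ)/def2-SVP in the gas phase beside a 35.4 kcal/mol barrier in free energy (low modes after Grimme, 1 M) above the reactant at its lowest located minimum at ωB97M-V/def2-TZVP//B3LYP-D3(BJ)/def2-SVP in the gas phase.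

Where does the step lead? The path closes with a reaction energy that comes to -19.9 kcal/mol in electronic energy between the minima at the two ends of the path at ωB97M-V/def2-TZVP//B3LYP-D3(BJ)/def2-SVP in the gas phase. Beside it stands a reaction energy that comes to -21.2 kcal/mol in electronic energy between the minima at the two ends of the path at B3LYP-D3(BJ)/def2-SVP in the gas phase. The calculation also has a reaction energy that comes to -18.2 kcal/mol in electronic energy between the reactant and the product, each at its lowest located minimum at ωB97M-V/def2-TZVP//B3LYP-D3(BJ)/def2-SVP in the gas phase. The blind forecast of -19.0 kcal/mol for the reaction energy in electronic energy between the reactant and the product, each at its lowest located minimum at ωB97M-V/def2-TZVP//B3LYP-D3(BJ)/def2-SVP in the gas phase lies 0.8 kcal/mol under the calculated value and counts as a hit.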